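What changes when the left-hand molecule of this step turns into the right-hand one? Start with the groups at the reacting atoms in the drawing, `C[S@@:3](=O)[O:4][CH2:5][C:9](c1ccco1)=[CH2:2]>>C[S@:3](=O)([CH2:2][C:9](c1ccco1)=[CH2:5])=[O:4]`. The step drawn here, read from left to right, is a [2,3] rearrangement of an allyl sulfinate to an allyl sulfone. On the left, in `[CH2:2]=[C:9]([CH2:5][O:4][S@@:3](C)=O)c1ccco1`, sulfur S3 carries a methyl group and a doubly bonded oxygen, and its third bond runs to O4. O4 is bonded to the methylene carbon C5, and C5 to C9. C9 bears a furan ring, joined through the ring carbon next to the ring oxygen, and is doubly bonded to the terminal methylene carbon C2. On the right, in `[CH2:5]=[C:9]([CH2:2][S:3](C)(=O)=[O:4])c1ccco1`, S3 carries the methyl group, two doubly bonded oxygens, one of them O4, and C2. C2 is now a methylene carbon between S3 and C9, and C5 has become the terminal methylene carbon. The new bond is C2-S3, and C5-O4 is lost. C2-C9 drops to a single bond, C9-C5 rises to a double bond, and O4-S3 rises to a double bond. At the transition state S3, O4, C5, C9 and C2 form a ring of five atoms. One set of geometries, optimised at B3LYP-D3(BJ)/def2-SVP, serves both levels; a reaction energy is the difference between the reactant and the product, each at its lowest located minimum; all energies are electronic energies in the gas phase. For this step the calculation gives a reaction energy of 4.4 kcal/mol at B3LYP-D3(BJ)/def2-SVP and of -10.9 kcal/mol at B3LYP-D3(BJ)/def2-TZVP; that is a shift of -15.3 kcal/mol; the two levels give the reaction energy opposite signs. For this class (97 counted steps), the median shift is -14.5 kcal/mol and eight of ten fall between -15.4 kcal/mol and -13.2 kcal/mol; among those counted, this step lies inside that span. For a further step in this class, the reaction energy at B3LYP-D3(BJ)/def2-TZVP is estimated as the one at B3LYP-D3(BJ)/def2-SVP less 14.5 kcal/mol, give or take 1.3 kcal/mol (how far the span above reaches from its median); such a margin covers the move from one level to the other and says nothing of the error left at the second. Worked on this step, 4.4 kcal/mol less 14.5 kcal/mol makes -10.1 kcal/mol, where B3LYP-D3(BJ)/def2-TZVP gives -10.9 kcal/mol, a gap of 0.8 kcal/mol, inside the margin.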